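`C=[C:8](ON)[CH2:4][CH:2]=[O:1]`

Student: How high is the barrier for moving C8 from carbon to oxygen in `C=C(CC=O)ON`, and what does the saddle point look like?

Tutor: Let me take you through it the way a forecaster did who saw only the structures. The forecaster pictured a shift of one vinyl carbon over a frame of three atoms, with a small cyclic transition state. It reasoned that such a shift should be costly, since the cycle is small and both partial bonds would be long and weak. The forecaster argued that the aminooxy group and the terminal methylene on the migrating carbon could stabilise positive character there (mistakenly in the methylene's case, since a vinyl carbon bears positive charge less well than a comparable alkyl carbon), while the three-atom fragment would take on enolate-like character. It reasoned that this should bring the barrier below that of a bare alkyl shift. The forecaster also expected the breaking bond to be clearly extended and the forming bond to be stretched beyond a normal single bond. It concluded that the transition state should be central, since both partial bonds would be stretched to comparable degrees.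

Now read the drawn structures yourself. The labelled reaction is `C=[C:8](ON)[CH2:4][CH:2]=[O:1]>>C=[C:8](ON)[O:1][CH:2]=[CH2:4]`. In the reactant C8 carries a terminal methylene, the aminooxy group and the methylene carbon C4, which is bonded to the aldehyde carbon C2. In the product `[CH2:4]=[CH:2][O:1][C:8](=C)ON` C8 is bonded to O1. So C8-O1 forms and C8-C4 breaks. C2-C4 rises to a double bond, and C2-O1 drops to a single bond. The reacting atoms C8, C4, C2 and O1 make a ring of four atoms at the transition state.

What does the geometry there look like? The calculation gives C8-O1 at 2.16 Å and C8-C4 at 2.62 Å at the transition state. To ask how much bonding is left, we need a convention: bond orders are Wiberg bond orders in the IAO basis and charges are IAO charges, at B3LYP-D3(BJ)/def2-SVP on the data set's geometries. The calculation then gives a bond order of 0.16 for C8-O1 at the transition state and a bond order of 0.12 for C8-C4. Within the three-atom fragment it finds a bond order of 1.49 for C2-C4 and a bond order of 1.17 for C2-O1. On how far each has come: C8-O1 stands at 16% of its change in bond order, and C8-C4 stands at 88% of its change in bond order. On the two taken as a pair: on average the two forming and breaking bonds stand at 52% of their change in bond order. The charges the calculation gives are C8 with a charge of 0.39 e, C4 with a charge of -0.38 e and O1 with a charge of -0.58 e.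

Now the energies, and a word on how they are counted: barriers are counted from the reactant as the data set optimised it on its own; unless something else is named they are given in electronic energy, in the gas phase, at B3LYP-D3/TZVP. The energies are the RGD1 data set's own, at B3LYP-D3/TZVP; the set assigned the saddle point to this reaction with a trained classifier and reports no path followed from it at a DFT level; bond orders and charges are ours, at B3LYP-D3(BJ)/def2-SVP on the data set's geometries. For the forward direction the calculation gives a barrier in electronic energy at B3LYP-D3/TZVP in the gas phase (above the reactant as the data set optimised it on its own) that comes to 94.2 kcal/mol. Between the two sides it gives an 18.1 kcal/mol reaction energy in electronic energy at B3LYP-D3/TZVP in the gas phase (between the molecules of the two sides, each as the data set optimised it on its own). For the way back it gives a reverse barrier in electronic energy at B3LYP-D3/TZVP in the gas phase (above the product as the data set optimised it on its own) that comes to 76.1 kcal/mol.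

That leaves the verdicts, item by item. On the barrier: the blind forecast of 41.0 kcal/mol for the barrier in electronic energy at B3LYP-D3/TZVP in the gas phase (above the reactant as the data set optimised it on its own) lies 53.2 kcal/mol under the calculated value. On the forming bond: the blind forecast of 2.00 Å for C8-O1 at the transition state is 0.16 Å shorter than the calculated value. On the breaking bond: the forecast of 2.10 Å for C8-C4 is 0.52 Å shorter than the calculated value. On the position of the saddle point: the blind forecast that the transition state would be central holds: the saddle point is central.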